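Groups on the reacting atoms, straight off the drawing of this reaction: `NC(=O)[N@H+:1]([O-:5])[CH2:4]O>>NC(=O)[NH:1][O:5][CH2:4]O`. A class here gathers steps in which the same bonds change; in this step a carbon-oxygen bond forms and a carbon-nitrogen bond breaks; its fellow members are steps that start from one molecule, from a public data set, recomputed here. The sorting looks at the changing bonds and at which of them share an atom, at nothing beyond in the molecule; the members hold up to 10 non-hydrogen atoms.

Reactant side: N1 carries four different substituents, namely a hydrogen, the carbonyl carbon of a carbamoyl group, O5 and C4, and the drawing marks it as a stereocentre. N1 also has a formal positive charge. O5 is bonded to N1 alone and has a formal negative charge, which leaves the molecule neutral overall. C4 is a methylene carbon with a hydroxyl group on it, and its one bond to the rest of the molecule is the bond to N1. The carbonyl carbon also bears a doubly bonded oxygen and an amino group. Both sides of the reaction are open chains, with no ring anywhere.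

Two bonds change, and C4 is in both of them: C4-N1 breaks and C4-O5 forms in the same step. In the product, N1 bears a hydrogen, the carbonyl carbon and O5, and has no formal charge. O5 now has two neighbours, N1 and C4, and no formal charge either. C4 bears O5, the hydroxyl group and two hydrogens.

In this class one molecule passes through the saddle point; its barriers here are measured from the minimum at the reactant end of the path, at B3LYP-D3(BJ)/def2-SVP, on that level's own geometries and harmonic frequencies, the gas ideal at 1 atm, 298.15 K. To reach a free energy of activation the electronic barrier is corrected for zero-point energy, for thermal enthalpy and, through minus the temperature times its change, for entropy. A correction of -2.2 kcal/mol leads from this step's barrier of 51.0 kcal/mol in electronic energy to 48.8 kcal/mol in free energy. By itself the entropy term is -0.5 kcal/mol: on one molecule's way to the saddle point, translation and nearly all rotation stay as they were. Over 137 counted steps of the class: a median correction of -2.3 kcal/mol, -3.4 kcal/mol to -0.6 kcal/mol for four in five; this step's correction lies inside that range. A margin of 1.7 kcal/mol around the electronic barrier less 2.3 kcal/mol took in at least four in five of these steps: keep it for a further step. Tried on this step: 51.0 kcal/mol with 2.3 kcal/mol taken off comes to 48.7 kcal/mol; the calculation gives 48.8 kcal/mol: 0.1 kcal/mol off, inside the margin.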